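Start with the drawing and the groups around the reacting atoms: `O=c1[nH][n:2][cH:8][nH]1>>O=c1[nH][nH:2][c-:8][nH+]1`. The bonds that change in this step: a hydrogen-nitrogen bond forms and a carbon-hydrogen bond breaks; the members of its class, steps that start from one molecule, drawn from two public data sets and recomputed here, share this pattern. In the steps of one class the same bonds change and the same ones share an atom; the members have at most 9 non-hydrogen atoms.

The reactant is a five-membered ring of three nitrogens and two carbons, drawn with no formal charges. C8 is one of the two carbons: it carries H8 and stands between N2 and a ring nitrogen that bears a hydrogen. N2 carries no hydrogen, and its other ring neighbour is also a nitrogen that bears a hydrogen. Those two hydrogen-bearing nitrogens are both attached to the second carbon, a carbonyl carbon whose oxygen lies outside the ring. N2 and C8 are bonded directly to each other, so H8 passes between two neighbouring ring atoms. The C8-H8 bond breaks and the N2-H8 bond forms in the same step. In the product N2 bears the former H8 and C8 bears no hydrogen. Its formal charges are new as well: a negative one on C8 and a positive one on the ring nitrogen next to C8, which leaves the molecule neutral overall.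

One level throughout, B3LYP-D3(BJ)/def2-SVP, gas phase, geometries and harmonic frequencies included; in this class one molecule passes through the saddle point; each barrier is taken from the minimum at the reactant end of the path. Zero-point energy is what a molecule's vibrations keep at absolute zero; a barrier takes in its change from starting point to saddle point. -3.4 kcal/mol: that is the correction of this step, whose barrier is 68.4 kcal/mol in electronic energy and 65.0 kcal/mol with zero-point energy. Four in five of 197 counted steps of the class show a correction from -4.3 kcal/mol to -3.2 kcal/mol, median -3.7 kcal/mol; this step's correction lies inside that range. A margin of 0.6 kcal/mol around the electronic barrier less 3.7 kcal/mol took in at least four in five of these steps: keep it for a further step. Checked on this step itself: 64.7 kcal/mol from the rule, 65.0 kcal/mol from the calculation, a distance of 0.3 kcal/mol, inside the margin.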